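The forecaster thought of one step with both new bonds forming at unequal rates on seeing `c1(cnc(nc1)-c1ccc(O)c(c1)C[CH:5]=[CH2:1])O.[N+:8]([O-:3])#[C:9]c1ccc(F)cc1>>c1(ncc(O)cn1)-c1ccc(c(C[C@@H:5]2[O:3][N:8]=[C:9](c3ccc(cc3)F)[CH2:1]2)c1)O`. The reaction is a cycloaddition of a nitrile oxide to a terminal alkene. In the substrate C1 is the terminal carbon of the alkene, and C5 carries the methylene group that joins the side chain to the phenol ring. In the fluorophenyl nitrile oxide the atoms C9, N8 and O3 stand in a row, with the ring on C9. C1-C9 forms and C5-O3 forms, and a new ring closes. In the product O3 is bonded to N8 and C5, and C9 carries the fluorophenyl ring and is bonded to C1. Both hydroxyl groups of the substrate are unchanged in the drawn product.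

The forecaster expected an early transition state with the carbon-carbon bond further on than the carbon-oxygen bond. It reasoned that C1-C9 would have a length typical of such an early structure. C5-O3 should be the longer of the pair because the substituted carbon would demand more room.

The forecaster assumed that bending the nitrile oxide at C9 and N8 would be the main cost of the barrier. An alkene with only an alkyl group on it should offer no special acceleration. The fluorine should change little because its two electronic effects would roughly cancel. The forecaster judged that the remote ring groups would take no direct part. It expected the two partners to lie against each other before reaction, with the phenol hydroxyl group reaching for the nitrile oxide oxygen. It reasoned that part of this attraction would be lost at the compact transition state. It concluded that this loss should be added to the climb from the separated partners.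

The neural network potential OrbMol v2 provided energies and coordinates. The potential was fitted to ωB97M-V/def2-TZVPD. Energies and geometries both include a correction from a small network trained on like steps at the potential's target DFT level. Numbers mean gas-phase electronic energy, counted from the two partners' complex.

The calculation yields an 18.8 kcal/mol barrier for this step. The blind guess of 15.0 kcal/mol for the barrier ended up 3.8 kcal/mol too low. The step as a whole carries a -43.0 kcal/mol reaction energy, between the minima at either end. Only one starting conformer and arrangement of the partners was followed.

For the bonds at the transition state, GFN2-xTB yielded charges and Wiberg bond orders. Of the bonds drawn in the reactants, the computation yields a C1-C5 bond order of 1.70 in the transition state, a C9-N8 bond order of 2.05 and an N8-O3 bond order of 1.38. The new bonds show a C1-C9 bond order of 0.26 and a C5-O3 bond order of 0.17.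

Distances come next, and the product is the place to begin, with C1-C9 measuring 1.51 Å at the product end and C5-O3 at 1.45 Å at the product end. The saddle point shows C1-C9 at 2.19 Å. The forecast of 2.25 Å for C1-C9 was 0.06 Å too long. The carbon-oxygen bond comes in with C5-O3 at 2.31 Å at the saddle point. The forecast of 2.45 Å for C5-O3 was 0.14 Å too long.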